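What barrier and what transition state does the hydrogen transfer in the molecule below have, and how close does a forecast made from the structures alone come to the calculation?

The forecaster could see the drawn structures, the bonds that change, the level and the medium. It could see no number of the calculation: no energy, no distance, no bond order. The step as drawn is `C/[N:8]=[CH:9]/[C:6](Cl)=[C:7](/C)[CH3:2]>>C[NH:8]/[CH:9]=[C:6](/Cl)[C:7](C)=[CH2:2]`. The step drawn here, read from left to right, is a [1,5] sigmatropic shift of hydrogen from a methyl group, cis to the imine carbon and facing the lone pair of nitrogen, to the nitrogen of a 1-azadiene, giving a dienamine.

The drawing can be read atom by atom. C2 is a methyl carbon on C7, and C7 carries a second methyl group. C7 is double-bonded to C6, C6 carries the chlorine and is joined to C9, and C9 is double-bonded to N8, which carries a methyl group of its own. H2-C2 breaks and H2-N8 forms. In the drawing C2-C7 rises to a double bond and C6-C9 rises to a double bond, while C7-C6 drops to a single bond and C9-N8 drops to a single bond. The chlorine stays on C6 on both sides.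

The forecaster reasoned that the cost would lie in sharing the hydrogen between two atoms in a bridging arrangement. It thought the chlorine on C6 and the methyl group on C7 would act as spectators. It assumed that the electronic reorganization would be the same as in an all-carbon shift. From these points the forecaster judged what height the barrier would have. The forecaster reasoned that the hydrogen would sit close to midway between C2 and N8. It expected H2-N8 to be slightly shorter than H2-C2 at the transition state, since a bond from nitrogen to hydrogen should be intrinsically shorter than one from carbon to hydrogen. The forecaster concluded that the transition state would be central, since the hydrogen should sit nearly symmetrically and the double bonds should be partway through their shift.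

Now the calculation, beginning with the energy. The setting, unless another is named: electronic energy, ωB97M-V/def2-TZVP//B3LYP-D3(BJ)/def2-SVP, the gas phase, with a barrier measured from the minimum at the reactant end of the path. The climb to the saddle point comes out as a barrier of 30.0 kcal/mol at ωB97M-V/def2-TZVP//B3LYP-D3(BJ)/def2-SVP in the gas phase, in electronic energy, above the minimum at the reactant end of the path. The blind forecast of 36.0 kcal/mol for the barrier in electronic energy above the minimum at the reactant end of the path at ωB97M-V/def2-TZVP//B3LYP-D3(BJ)/def2-SVP in the gas phase came out 6.0 kcal/mol too high. Across the whole step the calculation gives a 4.3 kcal/mol reaction energy at ωB97M-V/def2-TZVP//B3LYP-D3(BJ)/def2-SVP in the gas phase, in electronic energy, between the minima at the two ends of the path. The path has a single stage.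

Next come the distances around the moving hydrogen. The reactant has an H2-C2 distance of 1.10 Å at the reactant end of the path, and the transition state has an H2-C2 distance of 1.41 Å at the transition state. The forecast of 1.40 Å for H2-C2 came out 0.01 Å too short, which counts as a hit. Turning to the bond that forms, the product has an H2-N8 distance of 1.02 Å at the product end of the path, and the transition state has an H2-N8 distance of 1.31 Å at the transition state. The forecast of 1.35 Å for H2-N8 came out 0.04 Å too long, which counts as a hit.

Distances alone leave open how far the electrons have moved. By bond order is meant the Wiberg bond order in the IAO basis, by charge the IAO charge, at B3LYP-D3(BJ)/def2-SVP. The optimised saddle point has H2-N8 with a bond order of 0.45 at the transition state and H2-C2 with a bond order of 0.43. Along the chain the same structure has C2-C7 with a bond order of 1.32 and C6-C9 with a bond order of 1.32. Beside them stand C7-C6 with a bond order of 1.41 and C9-N8 with a bond order of 1.54.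

The charges can be set side by side for each atom. On the moving hydrogen, the reactant has H2 with a charge of 0.16 e at the reactant end of the path, and the transition state has H2 with a charge of 0.22 e at the transition state. At the methyl carbon the reactant has C2 with a charge of -0.39 e at the reactant end of the path, and the transition state has C2 with a charge of -0.46 e at the transition state. At the nitrogen the reactant has N8 with a charge of -0.27 e at the reactant end of the path, and the transition state has N8 with a charge of -0.26 e at the transition state.

Last comes the progress of the two bonds to hydrogen. H2-N8 stands at 51% of its change in bond order, and H2-C2 stands at 55% of its change in bond order. The two forming and breaking bonds have made 53% of their change in bond order on average. H2-C2 and H2-N8 are about equally far along at the transition state, and the calculation gives a synchronicity of 0.97 at the transition state. On the look of the transition state, the blind forecast that the transition state would be central holds: the saddle point is central.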